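In `N#CC[N:5]=[N+:3]=[N-:9].C[C:1]#[CH:2]>>C[c:1]1[n:9][n:3][n:5](CC#N)[cH:2]1` the bonds to be made are N5-C2 and N9-C1.

As drawn, from left to right, this step is a 1,3-dipolar cycloaddition of an azide to an alkyne.

What is the first molecule? It is `N#CC[N:5]=[N+:3]=[N-:9]`, a chain of three nitrogen atoms with a substituent at one end. N5 carries a methylene group, and that methylene group carries a cyano group, so the methylene carbon stands between N5 and the carbon of the cyano group. N3, in the middle of the chain, has a formal positive charge. N9, at the open end, has a formal negative charge and carries no substituent. N3-N9 is drawn as a double bond, and so is the bond from N3 to N5.

What is the second molecule? It is `[CH:2]#[C:1]C`, propyne. C1 and C2 are joined by a triple bond. C1 carries a methyl group, and C2 carries a hydrogen atom.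

Which atoms meet? The two ends of the azide chain each take a carbon of the alkyne. N5 bonds to C2, the carbon with the hydrogen atom, and N9 bonds to C1, the carbon with the methyl group. N3 takes no new partner.

Does any bond break? None does, and two molecules become one. C2-C1 and N3-N9 both remain as bonds between the same atoms. The methylene group and its cyano group stand in the product as they stood in the azide.

What comes out? The product is `C[c:1]1[cH:2][n:5](CC#N)[n:3][n:9]1`, a triazole: the two new bonds close a five-membered ring of N5, N3, N9, C1 and C2. N5 now bears the methylene group as a ring atom, C1 bears the methyl group, C2 keeps its hydrogen atom, and the formal charges of the azide are gone.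

B3LYP-D3(BJ)/def2-SVP for energies, geometries and harmonic frequencies alike, ideal gases at 298.15 K and 1 atm each; in this class two molecules meet at the saddle point, and barriers count from the separated molecules.

The Gibbs free energy of activation is the electronic barrier plus the changes in zero-point energy and thermal enthalpy, plus the entropy term, which is minus the temperature times the change in entropy.

The barrier goes from 14.1 kcal/mol in electronic energy to 25.6 kcal/mol in free energy: by +11.5 kcal/mol.

By itself the entropy term is +11.1 kcal/mol: two molecules that moved freely are one unit at the saddle point, and that motion is now vibration.

Four in five of 132 counted reactions of the class show a correction from +11.5 kcal/mol to +14.1 kcal/mol, median +12.4 kcal/mol; here it lies at the lower end of that range.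

Among these reactions a correction of +12.4 kcal/mol brought the electronic barrier to the one in free energy, within a margin of 1.7 kcal/mol, in at least four cases in five.

14.1 kcal/mol plus 12.4 kcal/mol makes 26.5 kcal/mol; computed: 25.6 kcal/mol; the gap, 0.9 kcal/mol, lies inside the margin.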